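`N[C:6](O)=[O:8].[H]/N=[N:9]/[CH2:3]C`

Four atoms form the ring at the saddle point: C6, O8, C3 and N9. I start there and read the structures.

One reactant is `N[C:6](O)=[O:8]`. C6 carries an amino group, a hydroxyl group and a double bond to O8. The other reactant is `[H]/N=[N:9]/[CH2:3]C`. N9 holds the methylene carbon C3 of an ethyl group. The product is `[H]/N=[N:9]\[C:6](N)(O)[O:8][CH2:3]C`.

I go through the bonds one by one. N9-C6 forms. C3-O8 forms. C3-N9 breaks. C6-O8 drops to a single bond. So the ethyl group leaves nitrogen and ends on oxygen, while N9 takes up a place on C6. In the product C6 has four single bonds.

The saddle point and the minima on both sides were optimised at B3LYP-D3(BJ)/def2-SVP. The other levels are single points on those geometries.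

How high is the barrier? What does the dispersion term do to it? What does a change of level do to it?

I need a convention before any energy: barriers are counted from the separated molecules; unless something else is named they are given in electronic energy, in the gas phase, at B3LYP-D3(BJ)/def2-SVP.

I take the dispersion term as the opening item. The two runs that differ only in this term tell me that at B3LYP-D3(BJ)/def2-SVP, in electronic energy, the D3(BJ) dispersion term lowers the barrier, counted from the separated molecules, by 5.6 kcal/mol.

Next I turn to the other single point. Here the computed result is that in electronic energy in the gas phase, the change from B3LYP-D3(BJ)/def2-SVP to M06-2X/def2-TZVP//B3LYP-D3(BJ)/def2-SVP raises the barrier, counted from the separated molecules, by 9.5 kcal/mol.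

Now I want the barriers themselves, level by level. In the calculation, on the geometries optimised at B3LYP-D3(BJ)/def2-SVP, the saddle point's and those of the minima on both sides, the barrier in electronic energy above the separated molecules in the gas phase comes to 72.4 kcal/mol at B3LYP-D3(BJ)/def2-SVP, 78.0 kcal/mol at B3LYP/def2-SVP and 81.9 kcal/mol at M06-2X/def2-TZVP.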